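`[CH:2]#[N+:4][O-:7].CC(=O)O[C:5]1=[CH:6]CCCC1`

On the alkene, C5 carries an acetoxy group and a methylene of the ring, while C6 carries one hydrogen and another methylene of the ring. On the other partner, C2 carries one hydrogen and, beyond that, only N4. The reaction as drawn is `[CH:2]#[N+:4][O-:7].CC(=O)O[C:5]1=[CH:6]CCCC1>>CC(=O)O[C@@:5]12CCCC[C@@H:6]1[CH:2]=[N:4][O:7]2`. The step drawn here, read from left to right, is a 1,3-dipolar cycloaddition of a nitrile oxide to an alkene.

What is each molecule? The three-atom partner, `[CH:2]#[N+:4][O-:7]`, is the open chain C2, N4, O7. C2 is triply bonded to N4, N4 holds a formal positive charge, and O7, singly bonded to N4, holds a formal negative charge. The other partner, `CC(=O)O[C:5]1=[CH:6]CCCC1`, is a six-membered carbon ring with one double bond, C6-C5. The acetoxy group is joined to C5 through its ester oxygen, and that oxygen bears an acetyl group, a carbonyl with a methyl on it.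

Which bonds change? Two bonds form. C2-C6 joins the carbon end of the chain to the ring carbon that bears hydrogen, and O7-C5 joins the oxygen end to the ring carbon that bears the acetoxy group. C6-C5 drops to a single bond. C2-N4, a triple bond as drawn in the reactant, is a double bond as drawn in the product. N4-O7 is drawn single on both sides.

What is new in the product, `CC(=O)O[C@@:5]12CCCC[C@@H:6]1[CH:2]=[N:4][O:7]2`? A new ring closes through C5, C6, C2, N4 and O7, fused to the carbon ring along C6-C5. C5 now bears two oxygens, O7 and the acetoxy oxygen, and C6 bears C2 and keeps its hydrogen. The formal charges are gone.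

Gas phase, electronic energies, barriers from the separated molecules; the geometries come from B3LYP-D3(BJ)/def2-SVP. 19.2 kcal/mol at M06-2X/def2-TZVP, 16.9 kcal/mol at ωB97M-V/def2-TZVP: this step's barrier moves by -2.3 kcal/mol between the two. The class's own record, 1,453 steps computed alike: a median move of -3.1 kcal/mol, eight of ten from -3.7 kcal/mol to -2.2 kcal/mol: this step lies inside that span. What to allow for on a next step of this class computed alike: 0.9 kcal/mol around the barrier at M06-2X/def2-TZVP with the class's median added, as in eight of ten or more of these steps. For this step the sum is 16.1 kcal/mol and the barrier at ωB97M-V/def2-TZVP 16.9 kcal/mol: 0.8 kcal/mol apart, within the allowance.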